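The methyl member: `C[C:6]#[N+:1][O-:5].C1C[C:2](=[O:3])C1>>C[C:6]1=[N:1][O:5][C:2]2(CCC2)[O:3]1`. The hydrogen member: `[CH:6]#[N+:1][O-:5].C1C[C:2](=[O:3])C1>>C1C[C:2]2(C1)[O:5][N:1]=[CH:6][O:3]2`. Taken from left to right as drawn, the one reaction is a 1,3-dipolar cycloaddition of a nitrile oxide to a carbonyl group and so is the other.

One swap separates the two: the methyl member has a methyl group on C6, the hydrogen member a hydrogen atom there. Left-hand side in both: the nitrile oxide, with C6 triple-bonded to N1, a formal positive charge on N1 and a formal negative charge on O5, next to a four-membered ring ketone whose ring carbon C2 is double-bonded to O3. Right-hand side in both: one neutral molecule with a five-membered ring of C6, N1, O5, C2 and O3; C2 also belongs to the four-membered ring, so the two rings share that atom. New on the right: C6-O3 forms and O5-C2 forms. Gone from the left: the double bond O3-C2 drops to a single bond, and the triple bond C6-N1 drops to a double bond. The changed group sits directly on C6, an atom whose bonds change, on both sides of each reaction.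

Which member has the lower, that is the more negative, reaction energy is said only for differences above 1.0 kcal/mol; a reaction energy is, for both members, the difference between the separate, relaxed molecules of the two sides, left-hand side subtracted from right-hand side; at neither level is a structure relaxed again: reactants and products stand as optimised at B3LYP-D3(BJ)/def2-SVP; the four reaction energies are electronic energies, computed for the gas phase.

The methyl member's reaction energy at B3LYP-D3(BJ)/def2-SVP amounts to -32.4 kcal/mol, the hydrogen member's to -30.9 kcal/mol; the difference comes to 1.5 kcal/mol, and the lower value belongs to the methyl member.

The methyl member has a reaction energy of -39.4 kcal/mol at ωB97M-V/def2-TZVP, the hydrogen member one of -37.4 kcal/mol; the two differ by 2.0 kcal/mol, with the methyl member the lower.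

The hydrogen member's reaction energy less the methyl member's equals the energy of an exchange on paper, in which the hydrogen member's reaction runs forwards and the methyl member's backwards.

Between B3LYP-D3(BJ)/def2-SVP and ωB97M-V/def2-TZVP the shifts in reaction energy are -7.0 kcal/mol for the methyl member, -6.5 kcal/mol for the hydrogen member; with its sign, the difference is +1.5 kcal/mol before and +2.0 kcal/mol after the change, 0.5 kcal/mol apart.

The count for this class covers 42 pairs built from 42 reactions: the median sizes are 7.8 kcal/mol for the shift of a reaction energy and 1.2 kcal/mol for the change of a difference; in eight pairs out of ten the change stays at 1.5 kcal/mol or less; for the 40 pairs that can be ranked at B3LYP-D3(BJ)/def2-SVP, the ranking at ωB97M-V/def2-TZVP is the same in 39, reversed in none and too close to call in 1; this pair is part of that count.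

Given a further pair from this class, the difference at B3LYP-D3(BJ)/def2-SVP serves as the estimate at ωB97M-V/def2-TZVP, to within 1.5 kcal/mol eight times out of ten; in 39 of the 40 ranked pairs the lower member stays the same; the 1.2 kcal/mol of a difference compares with 7.8 kcal/mol for a reaction energy on its own: at least double; the 1.5 kcal/mol reflects how the differences scatter, not how accurate either level is.

Held against that rule, this pair's difference changes by 0.5 kcal/mol, within the rule's 1.5 kcal/mol; at B3LYP-D3(BJ)/def2-SVP as at ωB97M-V/def2-TZVP, the lower reaction energy belongs to the methyl member.

How often such an estimate holds was counted on some computed cases of the class; for further cases it may hold less often.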